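How far does the barrier of this step differ from one level of theory to another?

Start with the ring of reacting atoms at the saddle point of `CC/[CH:5]=[CH:6]/[CH:8]=[CH2:1].FC(F)[CH:2]=[O:3]>>CC[C@H:5]1[CH:6]=[CH:8][CH2:1][C@H:2](C(F)F)[O:3]1`: six atoms, running C1, C8, C6, C5, O3, C2 and back to C1. The shape of this transition state is exo. As drawn, from left to right, this step is a hetero-Diels-Alder reaction of a diene with a heterodienophile.

Now read the drawing. Two bonds form: C1-C2 and C5-O3. C2-O3 drops to a single bond. C8-C6 rises to a double bond, while C1-C8 and C6-C5 drop to single bonds. The ethyl group stays on C5 and the difluoromethyl group stays on C2.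

The saddle point and the minima on both sides were optimised at B3LYP-D3(BJ)/def2-SVP, and every other level here is a single point on those geometries. Which way does the barrier shift at each of these levels, and by how much? For the numbers that come, here the level is B3LYP-D3(BJ)/def2-SVP in the gas phase, energies are told in electronic energy and a barrier is measured from the separated molecules, save where something else is named.

Begin with a change of basis set alone. In electronic energy in the gas phase, the change from B3LYP-D3(BJ)/def2-SVP to B3LYP-D3(BJ)/def2-TZVP//B3LYP-D3(BJ)/def2-SVP raises the barrier, counted from the separated molecules, by 4.7 kcal/mol. The second single point is a level that differs in its basis set and in its name as well. In electronic energy in the gas phase, the change from B3LYP-D3(BJ)/def2-SVP to B3LYP/6-31G(d)//B3LYP-D3(BJ)/def2-SVP raises the barrier, counted from the separated molecules, by 6.1 kcal/mol. The third keeps the basis set of the geometry's level and takes another functional. In electronic energy in the gas phase, the change from B3LYP-D3(BJ)/def2-SVP to ωB97X-D/def2-SVP//B3LYP-D3(BJ)/def2-SVP raises the barrier, counted from the separated molecules, by 3.8 kcal/mol.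

What, then, are the barriers themselves? The geometry's own level has a barrier of 10.0 kcal/mol in electronic energy above the separated molecules at B3LYP-D3(BJ)/def2-SVP in the gas phase. The change of basis set brings a barrier of 14.7 kcal/mol in electronic energy above the separated molecules at B3LYP-D3(BJ)/def2-TZVP//B3LYP-D3(BJ)/def2-SVP in the gas phase. The second single point gives a barrier of 16.1 kcal/mol in electronic energy above the separated molecules at B3LYP/6-31G(d)//B3LYP-D3(BJ)/def2-SVP in the gas phase. The third comes to a barrier of 13.8 kcal/mol in electronic energy above the separated molecules at ωB97X-D/def2-SVP//B3LYP-D3(BJ)/def2-SVP in the gas phase.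

And what of the product side, taken in the same order of levels? The geometry's own level has a reaction energy that comes to -34.8 kcal/mol in electronic energy between the separate, relaxed molecules of the two sides at B3LYP-D3(BJ)/def2-SVP in the gas phase. The change of basis set brings a reaction energy that comes to -26.6 kcal/mol in electronic energy between the separate, relaxed molecules of the two sides at B3LYP-D3(BJ)/def2-TZVP//B3LYP-D3(BJ)/def2-SVP in the gas phase. The second single point gives a reaction energy that comes to -28.1 kcal/mol in electronic energy between the separate, relaxed molecules of the two sides at B3LYP/6-31G(d)//B3LYP-D3(BJ)/def2-SVP in the gas phase. The third comes to a reaction energy that comes to -40.4 kcal/mol in electronic energy between the separate, relaxed molecules of the two sides at ωB97X-D/def2-SVP//B3LYP-D3(BJ)/def2-SVP in the gas phase. Outside that comparison, for steps of this kind the more reliable ωB97M-V/def2-TZVP puts the reaction energy about 8 kcal/mol lower than B3LYP-D3(BJ)/def2-TZVP does, which would make it about -35 kcal/mol for this step. ωB97M-V/def2-TZVP also gives this step a barrier of 16.4 kcal/mol.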